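`C/[CH:8]=[C:9](\C)[C:5](N)=[C:2](N)N`

Let us begin with the chain on the board and what hangs on it. C2 carries two amino groups, and its neighbour C5 carries one more. C9 carries a methyl group, and C8, at the far end of the chain, carries a methyl group and a hydrogen. Here is the step as drawn: `C/[CH:8]=[C:9](\C)[C:5](N)=[C:2](N)N>>C[CH:8]1[C:2](N)(N)[C:5](N)=[C:9]1C`.

We can read the four carbons in order as C8, C9, C5 and C2. In the reactant C9-C8 and C5-C2 are drawn double, and C5-C9 is drawn single between them. The new bond C2-C8 joins the two ends of the chain, so a ring of four carbons closes. C5-C2 drops to a single bond, C9-C8 drops to a single bond, and C5-C9 rises to a double bond. On the right of the arrow C2 is a saturated ring carbon that keeps both amino groups. C5 keeps its amino group and C9 keeps its methyl group, and these two carbons now share the ring double bond.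

Before we touch any number, let us hear what a forecaster made of these structures. The forecaster reasoned that this would be a thermal electrocyclic closure of a diene, with one transition state and no intermediate. It argued that the closure would be uphill, trading the conjugated diene for a four-membered ring with one isolated double bond. The forecaster expected the amino groups on C2 to make matters worse, because their conjugation would be lost once C2 became a saturated ring carbon. The forecaster thought the amino group on C5 would soften that loss a little. It reasoned that no acceptor was present, so no push-pull effect would ease the barrier. With a closure of this sort the barrier should be high. The transition state should come late, with the new bond between C2 and C8 already advanced and the ring nearly formed. The path should run in one stage.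

Now we can walk along the path, so let us agree on our terms. For the energies, unless something else is named, an energy here is an electronic energy at B3LYP-D3(BJ)/def2-SVP in the gas phase, and a barrier is counted from the minimum at the reactant end of the path. For the bonds, by bond order is meant the Wiberg bond order in the IAO basis.

The thing to watch on the board is the gap between the two ends of the chain. How far apart do C2 and C8 stand on the way up? At 26% of the stretch of the path in which the bonds change the electronic energy at B3LYP-D3(BJ)/def2-SVP in the gas phase is 21.5 kcal/mol above the minimum at the reactant end of the path, with C2-C8 at 2.62 Å (bond order 0.13).

Where does the transition state lie? The transition state comes at 66% of the stretch of the path in which the bonds change. Now we read the gap between C2 and C8 at that place. At 66% of the stretch of the path in which the bonds change the electronic energy at B3LYP-D3(BJ)/def2-SVP in the gas phase is 34.3 kcal/mol above the minimum at the reactant end of the path, with C2-C8 at 2.20 Å (bond order 0.46). At 66% of that stretch the path is not yet at its end: the energy there lies 28.4 kcal/mol above the minimum at the product end of the path. The step has a reaction energy of 5.9 kcal/mol in electronic energy between the minima at the two ends of the path at B3LYP-D3(BJ)/def2-SVP in the gas phase.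

What height does the saddle point reach? The climb comes out as a 34.3 kcal/mol barrier in electronic energy above the minimum at the reactant end of the path at B3LYP-D3(BJ)/def2-SVP in the gas phase. Beside it stands a 36.4 kcal/mol barrier in electronic energy above the minimum at the reactant end of the path at ωB97M-V/def2-TZVP//B3LYP-D3(BJ)/def2-SVP in the gas phase. The blind forecast of 39.0 kcal/mol for the barrier in electronic energy above the minimum at the reactant end of the path at B3LYP-D3(BJ)/def2-SVP in the gas phase came out 4.7 kcal/mol too high.

Let us turn to the new bond on its own, since it is the one we have been watching. C2-C8 reaches half of its change at 67% of the stretch of the path in which the bonds change. As for the place of the saddle point, the blind forecast that the transition state would be late does not hold: judged by how far the bond changes have come, the transition state is central.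

One thing remains on the board, the course of the path. The forecast that the path would run in one stage holds: along the path the bonds change in one stage.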